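`Clc1ccccc1[C@@:1]12[CH:5]=[CH:11][C@@H:6]([CH:7]=[CH:2]1)[CH2:4][CH2:10]2`

I start with the bridgeheads. C1 bears the chlorophenyl ring and no hydrogen, C6 bears a hydrogen, and both stand in `Clc1ccccc1[C@@:1]12[CH:5]=[CH:11][C@@H:6]([CH:7]=[CH:2]1)[CH2:4][CH2:10]2`. Three bridges join them: C5 and C11, C7 and C2, C4 and C10. The first two bridges each hold a drawn double bond. The third is saturated, a pair of methylene carbons.

The whole step as drawn is `Clc1ccccc1[C@@:1]12[CH:5]=[CH:11][C@@H:6]([CH:7]=[CH:2]1)[CH2:4][CH2:10]2>>Clc1ccccc1-[c:1]1[cH:5][cH:11][cH:6][cH:7][cH:2]1.[CH2:4]=[CH2:10]`.

As drawn, from left to right, this step is a retro-Diels-Alder loss of an alkene from a bicyclooctadiene to an arene.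

Two bonds break: C1-C10 and C6-C4. C4-C10 rises to a double bond. C4 and C10 leave as `C=C`. C1, C5, C11, C6, C7 and C2 end up in the new ring of `Clc1ccccc1-c1ccccc1`. That is my map of the atoms, and I commit to it.

What would a forecaster make of this? From the structures one would expect the new arene ring to make the step clearly exothermic, so the transition state should be early. The forecaster reasoned that the aryl group on C1 could stabilise any partial charge or radical character on that carbon, so C1-C10 should change before C6-C4. The forecaster expected a single transition state with no intermediate, so the path should run in one stage. The forecaster judged that the step would need heating, and it expected the aryl group to lower the barrier slightly.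

Now I walk the path. For every energy from here on, barriers are counted from the minimum at the reactant end of the path; unless something else is named they are given in electronic energy, in the gas phase, at B3LYP-D3(BJ)/def2-SVP. One more convention: by bond order is meant the Wiberg bond order in the IAO basis.

The bonds to watch are C1-C10 and C6-C4.

At 1% of the stretch of the path in which the bonds change the electronic energy at B3LYP-D3(BJ)/def2-SVP in the gas phase is 6.8 kcal/mol above the minimum at the reactant end of the path, with C1-C10 at 1.75 Å (bond order 0.88), C6-C4 at 1.63 Å (0.92).

Where does the transition state lie? The transition state comes at 43% of the stretch of the path in which the bonds change.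

I go to that saddle point and read C1-C10 and C6-C4 again.

At 43% of the stretch of the path in which the bonds change the electronic energy at B3LYP-D3(BJ)/def2-SVP in the gas phase is 29.0 kcal/mol above the minimum at the reactant end of the path, with C1-C10 at 2.16 Å (bond order 0.46), C6-C4 at 2.05 Å (0.50).

On its position, the blind forecast that the transition state would be early does not hold: judged by how far the bond changes have come, the transition state is central.

How high is that saddle point? The calculation gives a barrier in electronic energy above the minimum at the reactant end of the path at B3LYP-D3(BJ)/def2-SVP in the gas phase that comes to 29.0 kcal/mol. Beside it stands a barrier in electronic energy above the minimum at the reactant end of the path at ωB97M-V/def2-TZVP//B3LYP-D3(BJ)/def2-SVP in the gas phase that comes to 35.8 kcal/mol.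

The blind forecast of 35.0 kcal/mol for the barrier in electronic energy above the minimum at the reactant end of the path at B3LYP-D3(BJ)/def2-SVP in the gas phase came out 6.0 kcal/mol too high.

Do C1-C10 and C6-C4 go as one, or one after the other? C1-C10 and C6-C4 are about equally far along at the transition state. C1-C10 is half changed at 42% of the stretch of the path in which the bonds change, and C6-C4 is half changed at 45% of that stretch.

As for the sequence, the blind forecast that C1-C10 would change before C6-C4 along the path stays open: the calculation does not settle it.

The forecast that the path would run in one stage holds: the path runs in one stage.

Looking onward, at 43% of the stretch of the path in which the bonds change the path is not yet at its end: the energy there lies 39.6 kcal/mol above the minimum at the product end of the path.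

The whole step carries a -10.6 kcal/mol reaction energy in electronic energy between the minima at the two ends of the path at B3LYP-D3(BJ)/def2-SVP in the gas phase.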